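Let us put the step on the board: `C[C:1]1=[CH:7][CH2:10][S:6](=O)(=O)[CH2:5][CH:2]=[C:4]1c1ccoc1>>C/[C:1]([CH:7]=[CH2:10])=[C:4](\c1ccoc1)[CH:2]=[CH2:5].O=[S:6]=O`. On seeing these structures the forecaster thought that C10-S6 and C5-S6 would both break in the same step. As drawn, from left to right, this step is a cheletropic loss of sulfur dioxide from a 2,7-dihydrothiepine 1,1-dioxide to a hexa-1,3,5-triene whose middle double bond is cis along the chain. In the triene that forms, the chain runs cis through the middle double bond, so the two other groups on that bond, one of them a methyl group, stand cis to each other; whether the bond is labelled E or Z depends only on the priority ranks of its groups.

Now we read the drawing slowly. The ring of the reactant has seven members. Walking round it from sulfur, we pass S6, C5, C2, C4, C1, C7 and C10, and then we are back at S6. C2 and C4 share a double bond, and so do C1 and C7. C1 carries the methyl group, C4 carries the furan ring, and C5 and C10 are the two methylene ends that hold the sulfur. S6 bears its two oxygens, and they leave with it as sulfur dioxide. Across the arrow C10-S6 and C5-S6 break. C10-C7, C1-C4 and C2-C5 rise to double bonds, and C7-C1 and C4-C2 drop to single bonds.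

What can somebody with only these drawings say about the saddle point? The forecaster reasoned that both ends were unsubstituted methylene carbons. It concluded that the two carbon-sulfur bonds would be nearly equivalent electronically. It expected both to stretch, with C10-S6 marginally the shorter of the two at the transition state. It pictured the alternation of bond lengths along the chain as only partly developed, and it concluded that the transition state would be central. For the height of the climb the forecaster expected a moderate barrier, since sulfur dioxide should be a good leaving fragment and the ring should give it up comparatively easily.

We begin the calculation with the bonds to sulfur, where the path opens with C10-S6 at 1.85 Å at the reactant end of the path and C5-S6 at 1.85 Å. We move along the path to C10-S6 at 2.26 Å at the transition state. The forecast of 2.36 Å for C10-S6 came out 0.10 Å too long, which counts as a hit. The companion bond comes to C5-S6 at 2.54 Å. The forecast of 2.39 Å for C5-S6 came out 0.15 Å too short, which counts as a hit.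

Next we want a second measure of each bond. By bond order is meant the Wiberg bond order in the IAO basis, by charge the IAO charge, at B3LYP-D3(BJ)/def2-SVP. For the bonds to sulfur the calculation has a bond order of 0.33 for C10-S6 at the transition state and a bond order of 0.18 for C5-S6. Along the chain we write up a bond order of 1.45 for C10-C7, a bond order of 1.40 for C1-C4 and a bond order of 1.61 for C2-C5. Beside these we write a bond order of 1.34 for C7-C1 and a bond order of 1.25 for C4-C2.

Charges go on the board next, each atom with its two values. At the sulfur centre we note 1.90 e on S6 at the reactant end of the path, then 1.46 e on S6 at the transition state. At one methylene end we note -0.44 e on C10 at the reactant end of the path, then -0.34 e on C10 at the transition state. At the other we note -0.44 e on C5 at the reactant end of the path, then -0.30 e on C5 at the transition state.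

How far along is all this? We write down a synchronicity of 0.86 at the transition state. C10-S6 has made 57% of its change in bond order at the transition state, and C5-S6 has made 75% of its change in bond order. On average the two breaking bonds stand at 66% of their change in bond order. As to where the saddle point sits on the path, the blind forecast that the transition state would be central does not hold: the transition state is late.

That leaves the energies, the last column on our board. Barriers are counted from the minimum at the reactant end of the path; unless something else is named they are given in electronic energy, in the gas phase, at ωB97M-V/def2-TZVP//B3LYP-D3(BJ)/def2-SVP. Across the whole step the calculation has a reaction energy of 25.4 kcal/mol in electronic energy between the minima at the two ends of the path at ωB97M-V/def2-TZVP//B3LYP-D3(BJ)/def2-SVP in the gas phase. A side note on the surrounding medium comes next. Going from the gas phase to a conductor-like polarizable continuum model of toluene at B3LYP-D3(BJ)/def2-SVP, in electronic energy, moves the barrier, counted from the reactant at its lowest located minimum, by 0.7 kcal/mol, which counts as about the same. Going from the gas phase to a conductor-like polarizable continuum model of acetonitrile at B3LYP-D3(BJ)/def2-SVP, in electronic energy, raises the barrier, counted from the reactant at its lowest located minimum, by 1.1 kcal/mol. Now we take the climb itself, one method after another. On the geometries optimised at B3LYP-D3(BJ)/def2-SVP, the saddle point's and those of the minima on both sides, the barrier in electronic energy above the minimum at the reactant end of the path in the gas phase comes to 22.1 kcal/mol at B3LYP-D3(BJ)/def2-SVP, 24.3 kcal/mol at B3LYP-D3(BJ)/6-31G(d), 27.0 kcal/mol at B3LYP-D3(BJ)/def2-TZVP, 33.1 kcal/mol at ωB97X-D/def2-SVP and 39.5 kcal/mol at ωB97M-V/def2-TZVP. The blind forecast of 27.0 kcal/mol for the barrier in electronic energy above the minimum at the reactant end of the path at ωB97M-V/def2-TZVP//B3LYP-D3(BJ)/def2-SVP in the gas phase came out 12.5 kcal/mol too low.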